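Start with what is drawn, `CN(C)C(=O)[C:2](/[CH:9]=[CH:8]\[CH:4]=[CH2:1])=[CH:3]/[CH:6]=[CH2:7]`. A dimethylamide group sits on C2, inside a chain of eight carbons with alternating double and single bonds. The two ends of that chain, C1 and C7, are methylene ends. They carry no group, and neither do their neighbours C4 and C6.

Now take the whole step as drawn: `CN(C)C(=O)[C:2](/[CH:9]=[CH:8]\[CH:4]=[CH2:1])=[CH:3]/[CH:6]=[CH2:7]>>CN(C)C(=O)[C:2]1=[CH:9]/[CH:8]=[CH:4]\[CH2:1][CH2:7]/[CH:6]=[CH:3]\1`. What changes? C1-C7 forms. Each of C4-C8, C9-C2 and C3-C6 rises to a double bond, and each of C1-C4, C8-C9, C2-C3 and C6-C7 drops to a single bond. The product is an eight-membered ring that keeps the dimethylamide group.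

So what do you want to know next? How high is the saddle point on the way to that ring? From which form of the chain do you count the height? And what becomes of the number when you change the method and leave the structures alone?

The step drawn here, read from left to right, is an 8 pi electrocyclic ring closure of an octatetraene. The barrier is counted from the lowest conformer of the tetraene; the reactant end of the computed path is a coiled form of the chain that lies above that conformer, so the small height over that end is not the barrier of the reaction.

Before any height, settle the terms: unless something else is named, barriers are counted from the reactant at its lowest located minimum and given in electronic energy, in the gas phase, at ωB97M-V/def2-TZVP//B3LYP-D3(BJ)/def2-SVP. On that footing, the step has a barrier of 16.8 kcal/mol above the reactant at its lowest located minimum, in electronic energy at ωB97M-V/def2-TZVP//B3LYP-D3(BJ)/def2-SVP in the gas phase.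

Is that the one number you can quote for this saddle point? Look at the same structures under other methods. Keeping the structures of the saddle point and of the minima on both sides as B3LYP-D3(BJ)/def2-SVP gave them, the barrier in electronic energy above the reactant at its lowest located minimum in the gas phase is 12.7 kcal/mol at B3LYP-D3(BJ)/def2-SVP, 13.7 kcal/mol at B3LYP-D3(BJ)/def2-TZVP, 14.3 kcal/mol at M06-2X/6-31G(d), 16.0 kcal/mol at M06-2X/def2-TZVP and 16.8 kcal/mol at ωB97M-V/def2-TZVP.

Now hold two of these values against the level that produced the geometry. In electronic energy in the gas phase, the change from B3LYP-D3(BJ)/def2-SVP to M06-2X/6-31G(d)//B3LYP-D3(BJ)/def2-SVP raises the barrier, counted from the reactant at its lowest located minimum, by 1.6 kcal/mol. Beside it stands the second comparison: in electronic energy in the gas phase, the change from B3LYP-D3(BJ)/def2-SVP to M06-2X/def2-TZVP//B3LYP-D3(BJ)/def2-SVP raises the barrier, counted from the reactant at its lowest located minimum, by 3.3 kcal/mol.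

Where does the step lead, once the ring has closed? The step has a reaction energy that comes to -21.7 kcal/mol between the minima at the two ends of the path, in electronic energy at B3LYP-D3(BJ)/def2-SVP in the gas phase. It has a reaction energy that comes to -24.5 kcal/mol between the minima at the two ends of the path, in electronic energy at ωB97M-V/def2-TZVP//B3LYP-D3(BJ)/def2-SVP in the gas phase.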